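I start with what is drawn. The hydroxy member is `O[CH:7]=[O:1].O[C:9]#[CH:5]>>O[C:9]1=[CH:5][CH:7](O)[O:1]1`. The methyl member is `C[CH:7]=[O:1].O[C:9]#[CH:5]>>C[C@@H:7]1[O:1][C:9](O)=[CH:5]1`. One partner stays as it is: `[CH:5]#[C:9]O`, with a hydroxy group on C9 and a hydrogen on C5. The other partner carries the change. In `[O:1]=[CH:7]O` a hydroxy group sits on C7, in `C[CH:7]=[O:1]` a methyl group sits there. C7 is itself a reacting atom. C7-C5 forms. O1-C9 forms. The product holds a ring of four atoms.

What would one expect from the structures alone? The forecaster reasoned that C5 would attack C7 while O1 would close onto C9. It thought the height of the climb should depend on how well C7 accepts and how willingly O1 gives. The forecaster argued that a methyl group would leave C7 a good acceptor. It reasoned that an oxygen on C7 would feed electrons into the carbonyl group, and that this would dull both C7 and O1, but it was mistaken about O1, which such donation in itself makes more electron-rich. The forecaster also thought the acid might bind the complex of the partners tighter than the saddle point. The forecaster expected the methyl member to have the lower barrier.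

I need a convention for energies: energies are given in electronic energy at ωB97M-V/def2-TZVP//B3LYP-D3(BJ)/def2-SVP in the gas phase, unless something else is named, and a barrier is counted from the complex of the two partners. On the ranking, the blind forecast that the methyl member would have the lower barrier holds: the barrier in electronic energy above the complex of the two partners at ωB97M-V/def2-TZVP//B3LYP-D3(BJ)/def2-SVP in the gas phase for the hydroxy member, 54.2 kcal/mol, is higher than that for the methyl member, 51.0 kcal/mol. I commit to the difference itself: the barrier in electronic energy above the complex of the two partners at ωB97M-V/def2-TZVP//B3LYP-D3(BJ)/def2-SVP in the gas phase of the hydroxy member lies 3.2 kcal/mol above that of the methyl member. For the size of that gap, the blind forecast of 3.0 kcal/mol for the gap by which the methyl member would lie below the other, both barriers taken in electronic energy above the complex of the two partners at ωB97M-V/def2-TZVP//B3LYP-D3(BJ)/def2-SVP in the gas phase, came out 0.2 kcal/mol too small, which counts as a hit.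

Now I look at the two saddle points. A note on terms: the charges are IAO charges and the bond orders are of Wiberg's kind, in the IAO basis, at B3LYP-D3(BJ)/def2-SVP. I ask about position on the path, and the transition state is early in both members. For the forming bonds, the mean share of their change in bond order that the two forming bonds have made at the transition state of the methyl member, 32%, and that at the transition state of the hydroxy member, 33%, are about the same. Next I ask how evenly the bonds change, and the synchronicity at the transition state of the hydroxy member, 0.85, is larger than that at the transition state of the methyl member, 0.55. Inside one of them, at the transition state of the methyl member, C7-C5 is further along than O1-C9.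

I move on to charges, atom by atom. The varied group stands on C7, and the charge on C7 at the transition state of the methyl member, 0.29 e, is more negative than that at the transition state of the hydroxy member, 0.43 e. Its neighbour is O1, where the charge on O1 at the transition state of the methyl member, -0.65 e, is more negative than that at the transition state of the hydroxy member, -0.57 e. Across the ring at C5, the charge on C5 at the transition state of the hydroxy member, -0.42 e, is more negative than that at the transition state of the methyl member, -0.36 e.

I also check where each step ends: the reaction energy in electronic energy between the minima at the two ends of the path at ωB97M-V/def2-TZVP//B3LYP-D3(BJ)/def2-SVP in the gas phase for the methyl member, -23.7 kcal/mol, is lower than that for the hydroxy member, -10.1 kcal/mol.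

One reacting atom remains. Which charge on C9 goes with which barrier?

In this pair the lower barrier in electronic energy above the complex of the two partners at ωB97M-V/def2-TZVP//B3LYP-D3(BJ)/def2-SVP in the gas phase goes with the more positive charge on C9 at the transition state.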